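`COC(=O)[C@H]1[C@H](C(C)=O)[C@@H:6]2[CH:2]=[N:1][C@@:4]1(C)[N:3]=[N:8]2>>COC(=O)[C@H]1[C@H](C(C)=O)[CH:6]=[CH:2][N:1]=[C:4]1C.[N:8]#[N:3]`

`CC[C@@H]1[C@@H](C(=O)OC)[C@:4]2(C)[N:1]=[CH:2][C@H:6]1[N:8]=[N:3]2>>CC[C@@H]1[C@@H](C(=O)OC)[C:4](C)=[N:1][CH:2]=[CH:6]1.[N:8]#[N:3]`

Taken from left to right as drawn, each of the two reactions is a retro-Diels-Alder loss of dinitrogen from the bridged adduct of an azine and an alkene or allene.

Both left-hand sides are built on one bridged skeleton. C4 and C6 are its bridgeheads, and three bridges join them: one of N1 and C2, one of N3 and N8, and one of two unlabelled ring carbons. C4 carries a methyl group, and the ring carbon bonded to C4 carries a methyl ester group. N1 is doubly bonded to C2, and N3 is doubly bonded to N8. Each right-hand side holds two molecules: dinitrogen, made of N3 and N8, and a six-membered ring of C4, N1, C2, C6 and the two unlabelled carbons. C4-N3 and N8-C6 break. N3-N8 rises to a triple bond. C4-N1 rises to a double bond, C6-C2 rises to a double bond, and C2-N1 drops to a single bond. The one changed group stands on the unlabelled ring carbon bonded to C6: an acetyl group in the acetyl member, an ethyl group in the ethyl member. On each side of both reactions this group is attached next to C6, an atom whose bonds change, and the ester-bearing ring carbon separates its carbon from C4. On the right-hand side, its carbon adjoins the C6-C2 double bond.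

Either member's reaction energy is a difference between the separate, relaxed molecules of the two sides: right-hand side less left-hand side; the four numbers rest on the structures optimised in the gas phase; neither the kind of energy nor the level changes: each number is an electronic reaction energy at B3LYP-D3(BJ)/def2-SVP; reaction energies are ranked with their signs, the more negative being the lower, and not ranked at 1.0 kcal/mol or less apart. The acetyl member has a reaction energy of -33.7 kcal/mol in the gas phase, the ethyl member one of -31.7 kcal/mol; the two differ by 2.0 kcal/mol, with the acetyl member the lower. In a conductor-like polarizable continuum model of toluene the reaction energy of the acetyl member is -32.1 kcal/mol and that of the ethyl member -30.2 kcal/mol; the two differ by 1.9 kcal/mol, with the acetyl member the lower. On paper, the ethyl member's reaction forwards and the acetyl member's backwards add up to an exchange, whose energy is the ethyl member's reaction energy less the acetyl member's. The shifts from the gas phase to the conductor-like model of toluene are +1.6 kcal/mol (the acetyl member) and +1.5 kcal/mol (the ethyl member); with its sign, the difference is +2.0 kcal/mol before and +1.9 kcal/mol after the change, 0.1 kcal/mol apart. From 385 reactions of this class 416 pairs were formed and counted: signs aside, the median is 1.3 kcal/mol for a reaction energy's shift and 0.2 kcal/mol for a difference's change, and 0.4 kcal/mol bounds the change in eight pairs out of ten; of 191 pairs with a lower member in the gas phase, that member is still the lower in the conductor-like model of toluene in 179, the other one in none, and the call is too close in 12; this pair is one of the pairs counted for the class. If a further pair from the class is to be judged, the difference in the gas phase serves as the estimate in the conductor-like model of toluene, to within 0.4 kcal/mol eight times out of ten; the lower member stays the lower in 179 of 191 pairs that can be ranked; a difference changes by 0.2 kcal/mol in the median, a reaction energy on its own shifts by 1.3 kcal/mol: at least twice as much; whether the continuum model is right in itself, these counts do not say. Carried over unchanged, this pair's difference would be off by 0.1 kcal/mol, within the 0.4 kcal/mol allowed; in the gas phase as in the conductor-like model of toluene, the lower reaction energy belongs to the acetyl member.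

How often such an estimate holds was counted on some computed cases of the class; for further cases it may hold less often.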